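Which bonds have to be made and which broken in `C[C:8]#[N+:3][CH-:9][C:7](Oc1ccccc1)=[CH2:1]>>C[C:8]1=[N:3][CH:9]=[C:7](Oc2ccccc2)[CH2:1]1`? As drawn, from left to right, this step is a 1,5-electrocyclisation of a C-vinyl nitrile ylide. One bond has to be made: C8-C1, between the carbon that carries the methyl group and the terminal methylene carbon. And what has to be broken? Look for a bond that is lost altogether and you find none; the changes elsewhere are changes of bond order.

Let us walk along the reactant. The chain opens with a methyl group on C8. C8 is joined to N3 by a triple bond, and N3 carries the formal positive charge. N3 is joined to C9, a carbon with one hydrogen and the formal negative charge. C9 is bonded to C7, and C7 bears a phenoxy group, attached through its oxygen, beside its double bond to the methylene carbon C1. You have five atoms in an open chain, C8, N3, C9, C7 and C1, and the two ends are the atoms that meet.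

What happens to the bonds in between? C7-C1 drops to a single bond. C9-C7 rises to a double bond. C8-N3, drawn as a triple bond in the reactant, is drawn as a double bond in the product.

What do you get? The new feature is a five-membered ring holding one nitrogen, N3, and the formal charges are gone. In that ring C8 bears the methyl group, C1 is a methylene between C8 and C7, and C7 bears the phenoxy group. Barriers from the reactant at its lowest located minimum, in electronic energy, in the gas phase, on geometries optimised at B3LYP-D3(BJ)/def2-SVP. Between B3LYP-D3(BJ)/def2-SVP and B3LYP-D3(BJ)/def2-TZVP this step's barrier moves by -0.4 kcal/mol: from 13.6 kcal/mol to 13.2 kcal/mol. Eight of ten of the 66 steps of its class computed alike show a move between -1.2 kcal/mol and -0.5 kcal/mol, with a median of -0.7 kcal/mol: this step lies over the upper end of that span. The barrier at B3LYP-D3(BJ)/def2-SVP with the class's median added came within 0.5 kcal/mol of the barrier at B3LYP-D3(BJ)/def2-TZVP in eight of ten or more of these steps: allow for as much on a next step of the class. For this step too the sum came within the allowance: 12.9 kcal/mol, 0.3 kcal/mol from its barrier at B3LYP-D3(BJ)/def2-TZVP; that allowance is the span's longer side: a step can lie beyond the nearer end of the span and within the allowance; without the median added the miss is 0.4 kcal/mol; this step is one of the 66 steps counted.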